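The diene `[CH2:2]=[CH:5][C:8](=[CH2:4])S(C)(=O)=O` bears a methylsulfonyl group on C8, the inner carbon next to the methylene end C4, while C5 and the other methylene end C2 carry only hydrogen. In the second molecule, `[CH2:6]=[C:1](Br)C=O`, both the bromine and the aldehyde group sit on C1, and C6 is an unsubstituted methylene end. As drawn, C2-C1 forms and C4-C6 forms, so a six-membered carbocycle closes. C5-C8 rises to a double bond, while C2-C5, C4-C8 and C1-C6 drop to single bonds. C1 ends up bonded to four non-hydrogen neighbours in `CS(=O)(=O)[C:8]1=[CH:5][CH2:2][C@:1](Br)(C=O)[CH2:6][CH2:4]1`. The sulfonyl-bearing carbon and C1 lie opposite each other in that ring.

The forecaster reasoned that the sulfonyl group weakens the diene as a donor. It reasoned that bromine and aldehyde make the other double bond strongly accepting. The pairing should then be partly mismatched, and the climb was expected to exceed that of a plain acrolein-type partner with an unsubstituted diene. The forecaster thought that unequal progress of the two new bonds would add somewhat to the climb. For the energy of the whole step, the forecaster argued that trading two pi bonds for two sigma bonds should release much energy, and it reasoned that the quaternary centre and the conjugated alkene would trim this only slightly.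

A convention is needed at this point: unless something else is named, an energy here is an electronic energy at ωB97M-V/def2-TZVP on geometries from B3LYP-D3(BJ)/def2-SVP in the gas phase, and a barrier is counted from the separated molecules. The saddle point, a ring of six reacting atoms in endo shape with the aldehyde carbonyl s-cis to the reacting C1-C6 double bond, lies at a barrier of 12.9 kcal/mol in electronic energy above the separated molecules at ωB97M-V/def2-TZVP//B3LYP-D3(BJ)/def2-SVP in the gas phase. On the height of this climb, the blind forecast of 18.0 kcal/mol for the barrier in electronic energy above the separated molecules at ωB97M-V/def2-TZVP//B3LYP-D3(BJ)/def2-SVP in the gas phase came out 5.1 kcal/mol too high. The ring closure comes with a -53.0 kcal/mol reaction energy in electronic energy between the separate, relaxed molecules of the two sides at ωB97M-V/def2-TZVP//B3LYP-D3(BJ)/def2-SVP in the gas phase. The blind forecast of -38.0 kcal/mol for the reaction energy in electronic energy between the separate, relaxed molecules of the two sides at ωB97M-V/def2-TZVP//B3LYP-D3(BJ)/def2-SVP in the gas phase came out 15.0 kcal/mol too high.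

The same saddle point can be quoted in other kinds of energy. With vibrations at rest included, the calculation finds a barrier of 14.5 kcal/mol in electronic energy with zero-point energy above the separated molecules at ωB97M-V/def2-TZVP//B3LYP-D3(BJ)/def2-SVP in the gas phase. The enthalpy of activation is the difference in heat content between the transition state and its reference, thermal terms included. Its value here is a barrier of 14.1 kcal/mol in enthalpy above the separated molecules at ωB97M-V/def2-TZVP//B3LYP-D3(BJ)/def2-SVP in the gas phase. The step to free energy is next: going from electronic energy to free energy (harmonic, 1 atm) at B3LYP-D3(BJ)/def2-SVP in the gas phase raises the barrier, counted from the separated molecules, by 14.0 kcal/mol. The resulting figure is a barrier of 27.0 kcal/mol in free energy (harmonic, 1 atm) above the separated molecules at ωB97M-V/def2-TZVP//B3LYP-D3(BJ)/def2-SVP in the gas phase. Treating the low modes differently leads to a barrier of 28.2 kcal/mol in free energy (low modes after Grimme, 1 atm) above the separated molecules at ωB97M-V/def2-TZVP//B3LYP-D3(BJ)/def2-SVP in the gas phase. Changing the standard state as well yields a barrier of 26.3 kcal/mol in free energy (low modes after Grimme, 1 M) above the separated molecules at ωB97M-V/def2-TZVP//B3LYP-D3(BJ)/def2-SVP in the gas phase.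

The remaining choice is the starting point of the count. From the complex that the two molecules form, the computed climb is a barrier of 18.1 kcal/mol in electronic energy above the complex of the two partners at ωB97M-V/def2-TZVP//B3LYP-D3(BJ)/def2-SVP in the gas phase. In free energy the same starting point corresponds to a barrier of 20.7 kcal/mol in free energy (low modes after Grimme, 1 M) above the complex of the two partners at ωB97M-V/def2-TZVP//B3LYP-D3(BJ)/def2-SVP in the gas phase.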